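`CS(=O)(=O)[N:9]=[N+:1]=[N-:4].CO/[CH:3]=[CH:8]/[N+](=O)[O-]`

Notes to self. The ring to watch is the ring of five reacting atoms at the saddle point, N9, N1, N4, C8 and C3, in this reaction: `CS(=O)(=O)[N:9]=[N+:1]=[N-:4].CO/[CH:3]=[CH:8]/[N+](=O)[O-]>>CO[C@H:3]1[N:9](S(C)(=O)=O)[N:1]=[N:4][C@@H:8]1[N+](=O)[O-]`. Read the drawing closely. N9 is the azide nitrogen that carries the methanesulfonyl group, and N4 is the terminal azide nitrogen. On the alkene, C3 bears the methoxy group and C8 bears the nitro group. Two bonds form, N9-C3 and N4-C8. C3-C8 drops to a single bond, and N9-N1 drops to a single bond. The drawn product is a five-membered ring of three nitrogens and two carbons. As drawn, from left to right, this step is a 1,3-dipolar cycloaddition of an azide to an alkene.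

The saddle point and the minima on both sides were optimised at B3LYP-D3(BJ)/def2-SVP in the gas phase, and every other level below is a single point on those geometries. How high is the barrier for these two reactants? How much does that number differ from one level to the next? And what does the reaction energy do across the same levels? The setting, unless another is named: electronic energy, B3LYP-D3(BJ)/def2-SVP, the gas phase, with a barrier measured from the separated molecules.

Barriers, then, starting where the geometry was found. The calculation has a 9.6 kcal/mol barrier at B3LYP-D3(BJ)/def2-SVP in the gas phase, in electronic energy, above the separated molecules. The first single point returns a 9.2 kcal/mol barrier at B3LYP-D3(BJ)/6-31G(d)//B3LYP-D3(BJ)/def2-SVP in the gas phase, in electronic energy, above the separated molecules. The next one brings a 14.4 kcal/mol barrier at PBE0-D3(BJ)/def2-TZVP//B3LYP-D3(BJ)/def2-SVP in the gas phase, in electronic energy, above the separated molecules. Then comes a 13.9 kcal/mol barrier at M06-2X/6-311+G(d,p)//B3LYP-D3(BJ)/def2-SVP in the gas phase, in electronic energy, above the separated molecules. After that the list holds a 19.6 kcal/mol barrier at M06-2X/def2-TZVP//B3LYP-D3(BJ)/def2-SVP in the gas phase, in electronic energy, above the separated molecules. The final entry for this saddle point is a 14.9 kcal/mol barrier at ωB97X-D/6-311+G(d,p)//B3LYP-D3(BJ)/def2-SVP in the gas phase, in electronic energy, above the separated molecules.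

Now the reaction energies, in the same order. Forming the ring comes out with a reaction energy of -21.6 kcal/mol at B3LYP-D3(BJ)/def2-SVP in the gas phase, in electronic energy, between the separate, relaxed molecules of the two sides. The first single point returns a reaction energy of -21.2 kcal/mol at B3LYP-D3(BJ)/6-31G(d)//B3LYP-D3(BJ)/def2-SVP in the gas phase, in electronic energy, between the separate, relaxed molecules of the two sides. The next one brings a reaction energy of -21.9 kcal/mol at PBE0-D3(BJ)/def2-TZVP//B3LYP-D3(BJ)/def2-SVP in the gas phase, in electronic energy, between the separate, relaxed molecules of the two sides. Then comes a reaction energy of -26.1 kcal/mol at M06-2X/6-311+G(d,p)//B3LYP-D3(BJ)/def2-SVP in the gas phase, in electronic energy, between the separate, relaxed molecules of the two sides. After that the list holds a reaction energy of -20.2 kcal/mol at M06-2X/def2-TZVP//B3LYP-D3(BJ)/def2-SVP in the gas phase, in electronic energy, between the separate, relaxed molecules of the two sides. The final entry is a reaction energy of -24.6 kcal/mol at ωB97X-D/6-311+G(d,p)//B3LYP-D3(BJ)/def2-SVP in the gas phase, in electronic energy, between the separate, relaxed molecules of the two sides.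

Now the barrier shifts against the level of the geometry, one single point at a time. Taking them in turn, from B3LYP-D3(BJ)/def2-SVP to B3LYP-D3(BJ)/6-31G(d)//B3LYP-D3(BJ)/def2-SVP the barrier, counted from the separated molecules, moves by 0.4 kcal/mol: the two values count as about the same; both barriers are in electronic energy in the gas phase. Next, from B3LYP-D3(BJ)/def2-SVP to PBE0-D3(BJ)/def2-TZVP//B3LYP-D3(BJ)/def2-SVP the barrier, counted from the separated molecules, rises by 4.8 kcal/mol; both barriers are in electronic energy in the gas phase. For the following single point, from B3LYP-D3(BJ)/def2-SVP to M06-2X/6-311+G(d,p)//B3LYP-D3(BJ)/def2-SVP the barrier, counted from the separated molecules, rises by 4.3 kcal/mol; both barriers are in electronic energy in the gas phase. For the one after that, from B3LYP-D3(BJ)/def2-SVP to M06-2X/def2-TZVP//B3LYP-D3(BJ)/def2-SVP the barrier, counted from the separated molecules, rises by 10.0 kcal/mol; both barriers are in electronic energy in the gas phase. To close the list, from B3LYP-D3(BJ)/def2-SVP to ωB97X-D/6-311+G(d,p)//B3LYP-D3(BJ)/def2-SVP the barrier, counted from the separated molecules, rises by 5.3 kcal/mol; both barriers are in electronic energy in the gas phase.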